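`C=[C:9]([O:6][CH:1]=O)[C:5](=C)C`

C5-C1 has to form, and C9-C5 and C1-O6 have to break, in the reaction `C=[C:9]([O:6][CH:1]=O)[C:5](=C)C>>C=[C:5](C)[CH:1]=O.C=[C:9]=[O:6]`. The bonds that change in this step: a carbon-carbon bond forms, a carbon-carbon bond breaks, a carbon-oxygen bond breaks and a carbon-oxygen single bond becomes a double bond; the members of its class, steps that start from one molecule, drawn from two public data sets and recomputed here, share this pattern. In the steps of one class the same bonds change and the same ones share an atom; the members have at most 10 non-hydrogen atoms.

The reactant `C=[C:5](C)[C:9](=C)[O:6][CH:1]=O` is a formate ester. C1 is the formyl carbon: it bears one hydrogen and a doubly bonded oxygen, and it is tied through O6 to C9. C9 carries a methylene end by a double bond and is singly bonded to C5. C5 carries a methylene end of its own by a double bond, and also a methyl group. The carbon skeleton is a diene, with the formate oxygen on C9 and the methyl group on C5. C1 and C5 share no bond in the reactant; they are linked through the chain C5, C9, O6, C1. At the saddle point these four reacting atoms form a ring of four atoms. C9-C5 and C1-O6 break, C5-C1 forms as the new bond, and C9-O6 rises to a double bond. Two molecules come out: methacrolein `C=[C:5](C)[CH:1]=O`, where C5 now bears the formyl group, and ketene `C=[C:9]=[O:6]`, where C9 now bears doubly bonded O6.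

Barriers from the minimum at the reactant end of the path, in electronic energy, in the gas phase, on geometries optimised at B3LYP-D3(BJ)/def2-SVP. At B3LYP/def2-SVP this step's barrier is 77.3 kcal/mol, at B3LYP-D3(BJ)/def2-SVP 76.2 kcal/mol: a move by -1.1 kcal/mol. That move has a median of -1.2 kcal/mol in its class (107 steps computed alike) and runs from -2.2 kcal/mol to -0.3 kcal/mol in eight of ten: this step lies inside that span. The barrier at B3LYP-D3(BJ)/def2-SVP of a next step computed alike is estimated by its barrier at B3LYP/def2-SVP with the class's median added, give or take 1.0 kcal/mol: it held in eight of ten or more of these steps. If nothing is added, this step's barrier at B3LYP/def2-SVP is 1.1 kcal/mol off the one at B3LYP-D3(BJ)/def2-SVP; once the median is added the distance is 0.1 kcal/mol (the sum: 76.1 kcal/mol): within the allowance. The 107 steps counted include this step.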